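At the reactant end of the path, this case presents two separate molecules with no bond between them. The step under discussion, as drawn, is `Fc1ccc([N:7]=[N+:5]=[N-:9])cc1.C[C:4]1=[C:3](C)C(=O)OC1=O>>C[C@:4]12C(=O)OC(=O)[C@@:3]1(C)[N:9]=[N:5][N:7]2c1ccc(F)cc1`. The left-hand molecule is a benzene ring with fluorine on one carbon and, on the carbon opposite, a chain of three nitrogen atoms. That chain is attached through N7; N5 stands in the middle with a formal positive charge, and N9 stands at the free end with a formal negative charge. The right-hand molecule is a five-membered ring of four carbons and one oxygen, in which two carbonyl groups flank the oxygen. The remaining two ring carbons are C3 and C4, joined by a double bond, and each of them bears a methyl group.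

As drawn, from left to right, this step is a 1,3-dipolar cycloaddition of an azide to an alkene.

Reading the two sides of the drawing against each other identifies the bonds in question. Two bonds form: N7-C4 and N9-C3. C4-C3 drops to a single bond, and so does N7-N5. The atoms N7, N5, N9, C3 and C4 then make up a new ring of five atoms, which shares the C4-C3 edge with the original ring. The structures name the bonds involved; they leave open how high the path runs, where its transition state lies, and how far the new bonds have come there.

Two conventions apply to what comes next. Bond orders are Wiberg bond orders in the IAO basis. Unless the sentence names something else, read every energy as electronic energy at B3LYP-D3(BJ)/def2-SVP in the gas phase and every barrier as measured from the complex of the two partners.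

What separates N7 from C4, and N9 from C3, near the opening of the stretch in which the bonds change? 4% of the way along the stretch of the path in which the bonds change, the electronic energy at B3LYP-D3(BJ)/def2-SVP in the gas phase lies 11.8 kcal/mol above the complex of the two partners; N7-C4 measures 2.47 Å (bond order 0.06), N9-C3 measures 2.54 Å (0.06).

The path runs in one stage. Where does the transition state lie on that stretch? The transition state is reached at 47% of the stretch of the path in which the bonds change. How high does it stand? The calculation gives a 22.3 kcal/mol barrier in electronic energy above the complex of the two partners at B3LYP-D3(BJ)/def2-SVP in the gas phase. Beside that figure stands a 26.2 kcal/mol barrier in electronic energy above the complex of the two partners at ωB97M-V/def2-TZVP//B3LYP-D3(BJ)/def2-SVP in the gas phase. How far have the forming bonds come at that point? Early or late is judged here by the bond orders: on average the two forming bonds have come 39% of their way at the transition state (early under 40%, late over 60%), which makes it early; the place on the way, in per cent of the stretch, is a second measure.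

The bonds to look at again are N7-C4 and N9-C3. 51% of the way along the stretch of the path in which the bonds change, the electronic energy at B3LYP-D3(BJ)/def2-SVP in the gas phase lies 22.1 kcal/mol above the complex of the two partners; N7-C4 measures 2.06 Å (bond order 0.39), N9-C3 measures 2.02 Å (0.45). At 51% of that stretch the path is not yet at its end: the energy there lies 29.9 kcal/mol above the minimum at the product end of the path. The step as a whole comes out with a reaction energy of -7.8 kcal/mol in electronic energy between the minima at the two ends of the path at B3LYP-D3(BJ)/def2-SVP in the gas phase.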